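Two bonds have to form in `O=C1CC[N+:7](=[CH2:3])[N-:9]1.COC[N:1]=[CH2:4]>>COC[N:1]1[N:9]2C(=O)CC[N:7]2[CH2:3][CH2:4]1`: C3-C4 and N9-N1. Two drawn double bonds stay as bonds between the same atoms: C3-N7 drops to a single bond, and C4-N1 drops to a single bond. As drawn, from left to right, this step is a 1,3-dipolar cycloaddition of an azomethine imine to an imine. This way round is computed here as a rival to the other one; whether partners of these two kinds take it in an experiment is not said here. Partner A is `[CH2:3]=[N+:7]1CCC(=O)[N-:9]1`, which bears C3, N7 and N9, and partner B is `[CH2:4]=[N:1]COC`, which bears N1 and C4.

Partner A is built on a five-membered ring that carries a carbonyl group. In it, N7 bears the formal positive charge and the methylene end C3, while N9 bears the formal negative charge and stands between N7 and the carbonyl carbon. In partner B, C4 is a methylene end and N1 carries the methoxymethyl group. The new ring holds N1, N9, N7, C3 and C4. The product has two five-membered rings that share a nitrogen-nitrogen bond.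

Several things stay open in these drawings. Do the two new bonds arise in a single passage, or does an intermediate stand between them? How long are they at the saddle point, and what does reaching that point cost?

The path has a single stage, and the saddle point on it has the endo shape. The optimised structure there has 1.88 Å for C3-C4 and 2.47 Å for N9-N1 at the transition state. For comparison, the finished ring has a C3-C4 distance of 1.53 Å at the product end of the path and an N9-N1 distance of 1.41 Å.

The charges are IAO charges and the bond orders are of Wiberg's kind, in the IAO basis, at B3LYP-D3(BJ)/def2-SVP. How far has each new bond come on that scale? C3-C4 has made 56% of its change in bond order at the transition state, and N9-N1 has made 23% of its change in bond order. Along the path N9-N1 lags behind C3-C4. The two drawn double bonds appear at this point as C3-N7 with a bond order of 1.25 at the transition state and C4-N1 with a bond order of 1.45. Where between the two ends does this structure lie? The transition state is early. Which partner gives up charge on the way there? Partner A has given up 0.09 e of charge at the transition state, and partner B has taken up 0.09 e of charge at the transition state.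

Then comes the energy. Barriers are counted from the complex of the two partners; unless something else is named they are given in electronic energy, in the gas phase, at ωB97M-V/def2-TZVP//B3LYP-D3(BJ)/def2-SVP. What does it cost to bend each partner into its shape at the saddle point, and how strongly do the bent partners interact? The electronic distortion energy of partner A at B3LYP-D3(BJ)/def2-SVP in the gas phase, 16.1 kcal/mol, and that of partner B, 15.5 kcal/mol, are about the same. Against this cost the calculation finds an electronic interaction energy of -24.5 kcal/mol between the two distorted partners at the transition state at B3LYP-D3(BJ)/def2-SVP in the gas phase. How high is the barrier itself? In the calculation, keeping the structures of the saddle point and of the minima on both sides as B3LYP-D3(BJ)/def2-SVP gave them, the barrier in electronic energy above the complex of the two partners in the gas phase is 18.3 kcal/mol at B3LYP-D3(BJ)/def2-SVP, 20.4 kcal/mol at M06-2X/6-31G(d), 18.3 kcal/mol at PBE0-D3(BJ)/def2-TZVP, 20.0 kcal/mol at ωB97X-D/def2-SVP and 23.6 kcal/mol at ωB97M-V/def2-TZVP. Where does the step end? It closes with a reaction energy of -6.8 kcal/mol in electronic energy between the minima at the two ends of the path at ωB97M-V/def2-TZVP//B3LYP-D3(BJ)/def2-SVP in the gas phase.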